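Between the diene `C/[CH:5]=[CH:2]/[CH:4]=[CH2:9]` and the dienophile `O=C1OCC[C:1]1=[CH2:6]`, two new carbon-carbon bonds have to form, and the labels allow two pairings of the ends: C9-C6 with C5-C1, or C9-C1 with C5-C6. No bond breaks in the drawing. C6-C1 drops to a single bond, C9-C4 drops to a single bond, C2-C5 drops to a single bond, and C4-C2 rises to a double bond. The first pairing carries the name ortho and the second the name meta. Each pairing comes in two forms, exo and endo: in the exo paths the carbonyl group in the dienophile's ring, next to C1, points away from the diene's two inner carbons, C4 and C2, and in the endo paths it points towards them. The reacting atoms form a ring of six atoms on all four paths. The four products are exo ortho `C[C@H]1C=CCC[C@@]12CCOC2=O`, endo meta `C[C@@H]1C=CC[C@@]2(CCOC2=O)C1`, endo ortho `C[C@H]1C=CCC[C@]12CCOC2=O` and exo meta `C[C@@H]1C=CC[C@]2(CCOC2=O)C1`. How far has each new bond come at each transition state? How high does each barrier stand above the common zero, and can the four be told apart?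

By bond order is meant the Wiberg bond order in the IAO basis, by charge the IAO charge, at B3LYP-D3(BJ)/def2-SVP. Start with the exo ortho path, where the optimised structure has 2.02 Å for C9-C6 and 2.61 Å for C5-C1 at the transition state of the exo ortho path. Here the level is ωB97M-V/def2-TZVP//B3LYP-D3(BJ)/def2-SVP in the gas phase, energies are told in electronic energy and a barrier is measured from the separated molecules, save where something else is named. That saddle point comes with a barrier on the exo ortho path of 16.9 kcal/mol in electronic energy above the separated molecules at ωB97M-V/def2-TZVP//B3LYP-D3(BJ)/def2-SVP in the gas phase. The endo meta path pairs the other ends, and in the calculation C9-C1 at the transition state of the endo meta path, 2.43 Å, is longer than C5-C6, 2.12 Å. This path has a barrier on the endo meta path of 18.4 kcal/mol in electronic energy above the separated molecules at ωB97M-V/def2-TZVP//B3LYP-D3(BJ)/def2-SVP in the gas phase. Back on the ortho pairing, the computed geometry has 2.06 Å for C9-C6 and 2.55 Å for C5-C1 at the transition state of the endo ortho path. It comes with a barrier on the endo ortho path of 18.2 kcal/mol in electronic energy above the separated molecules at ωB97M-V/def2-TZVP//B3LYP-D3(BJ)/def2-SVP in the gas phase. The meta pairing returns with the exo label, and here C5-C6 at the transition state of the exo meta path, 2.12 Å, is shorter than C9-C1, 2.42 Å. This path has a barrier on the exo meta path of 17.4 kcal/mol in electronic energy above the separated molecules at ωB97M-V/def2-TZVP//B3LYP-D3(BJ)/def2-SVP in the gas phase.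

Set side by side, the four barriers show a range of 1.5 kcal/mol between the lowest and the highest value of the barrier in electronic energy above the separated molecules at ωB97M-V/def2-TZVP//B3LYP-D3(BJ)/def2-SVP in the gas phase in the series. For the two exo paths, the barrier in electronic energy above the separated molecules at ωB97M-V/def2-TZVP//B3LYP-D3(BJ)/def2-SVP in the gas phase of the exo ortho path and that of the exo meta path lie 0.5 kcal/mol apart, which counts as about the same. The exo ortho path and the exo meta path lie too close to name a winner. Each endo path can now be held against the exo ortho path. For the ortho pairing, the barrier in electronic energy above the separated molecules at ωB97M-V/def2-TZVP//B3LYP-D3(BJ)/def2-SVP in the gas phase on the exo ortho path, 16.9 kcal/mol, is lower than that on the endo ortho path, 18.2 kcal/mol. Across the two pairings, the barrier in electronic energy above the separated molecules at ωB97M-V/def2-TZVP//B3LYP-D3(BJ)/def2-SVP in the gas phase on the endo meta path, 18.4 kcal/mol, is higher than that on the exo ortho path, 16.9 kcal/mol. For the exo meta and endo ortho paths, the barrier in electronic energy above the separated molecules at ωB97M-V/def2-TZVP//B3LYP-D3(BJ)/def2-SVP in the gas phase on the exo meta path, 17.4 kcal/mol, and that on the endo ortho path, 18.2 kcal/mol, are about the same.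

Where along the path do the four saddle points stand? The transition state is early in all four paths. Which new bond has come further on the ortho pairing? At the transition state of the exo ortho path, C5-C1 is less advanced than C9-C6, and C9-C6 is further along than C5-C1 at the transition state of the endo ortho path. What charges do C9 and C6 carry at these structures? The calculation finds -0.25 e on C9 at the transition state of the exo ortho path and -0.24 e on C6. For the exo meta path it finds -0.27 e on C9 at the transition state of the exo meta path and -0.26 e on C6.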